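The forecaster's first thought on seeing `CC(C)[N:2]=[N+:3]=[N-:8].CN(C)[CH:6]=[CH2:7]>>CC(C)[N:2]1[N:3]=[N:8][C@H:6](N(C)C)[CH2:7]1` was that the dimethylamino group on C6 would make the alkene strongly electron rich, with the excess charge gathered on the end carbon C7. As drawn, from left to right, this step is a 1,3-dipolar cycloaddition of an azide to an alkene. Partner A is `CC(C)[N:2]=[N+:3]=[N-:8]`, which bears N2, N3 and N8, and partner B is `[CH2:7]=[CH:6]N(C)C`, which bears C6 and C7. Two new bonds must form, N2-C7 and N8-C6, and they close a five-membered ring in the product. The isopropyl group stays on N2 and the dimethylamino group stays on C6.

The forecaster judged that electrons would flow from the alkene toward the azide. It reasoned that C7 would be the nucleophilic carbon and that C6 would be the weaker one. The forecaster concluded that the pairing drawn here would be mismatched at both ends, since the larger orbital share should lie on N8. The forecaster argued that this mismatch would cost energy against a well-matched pairing. It thought that the strong donating power of the alkene would keep that cost in check. The forecaster guessed a figure for the barrier from this balance.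

The forecaster expected N2-C7 to be the shorter of the two forming bonds, since the strongest remaining attraction should run between C7 and N2. It reasoned that the dimethylamino group would resist the approach of N8 to C6. Both distances should stay clearly above finished single-bond lengths at the saddle point. The forecaster concluded that the uneven closing would make the transition state look central overall.

The calculation locates a saddle point with a single imaginary frequency of 400i cm-1. The path has a single stage. The optimised structure has an N2-C7 distance of 2.05 Å at the transition state. The forecast of 2.18 Å for N2-C7 turned out 0.13 Å too long, which counts as a hit. The partner bond on the other side of the ring comes with an N8-C6 distance of 2.28 Å. The forecast of 2.32 Å for N8-C6 turned out 0.04 Å too long, which counts as a hit. The finished ring carries an N2-C7 distance of 1.45 Å at the product end of the path and an N8-C6 distance of 1.50 Å.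

Next come the bonds themselves. By bond order is meant the Wiberg bond order in the IAO basis, by charge the IAO charge, at B3LYP-D3(BJ)/def2-SVP. The saddle point has N2-C7 with a bond order of 0.39 at the transition state and N8-C6 with a bond order of 0.31. The bonds already present in the two partners stand at N2-N3 with a bond order of 1.39, N3-N8 with a bond order of 2.05 and C7-C6 with a bond order of 1.44. N2-C7 has covered 40% of the way to its product bond order, and N8-C6 has covered 33% of the way to its product bond order. The two forming bonds have made 37% of their change in bond order on average, with a synchronicity of 0.90 at the transition state. The blind forecast that the transition state would be central does not hold: this is an early transition state.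

On charge, partner B has given up 0.14 e of charge at the transition state, and partner A has taken up 0.14 e of charge at the transition state. For the frontier orbitals, the gap from the HOMO of partner A to the LUMO of partner B at B3LYP-D3(BJ)/def2-SVP, 8.0 eV, is larger than the gap from the HOMO of partner B to the LUMO of partner A at B3LYP-D3(BJ)/def2-SVP, 4.6 eV.

Now the energy. Unless the sentence names something else, read every energy as electronic energy at M06-2X/def2-TZVP on geometries from B3LYP-D3(BJ)/def2-SVP in the gas phase and every barrier as measured from the separated molecules. Bending each molecule into its saddle-point shape has a price: the electronic distortion energy of partner A at B3LYP-D3(BJ)/def2-SVP in the gas phase, 25.3 kcal/mol, is larger than that of partner B, 7.9 kcal/mol. The 25.3 kcal/mol of electronic energy to distort partner A, the 7.9 kcal/mol of electronic energy to distort partner B and the electronic interaction energy of -15.6 kcal/mol between them add up to the barrier of 17.6 kcal/mol in electronic energy above the separated molecules at B3LYP-D3(BJ)/def2-SVP in the gas phase. For the whole step, the calculation has a -23.4 kcal/mol reaction energy between the separate, relaxed molecules of the two sides, in electronic energy at M06-2X/def2-TZVP//B3LYP-D3(BJ)/def2-SVP in the gas phase. How high is the climb across the methods tried? On the geometries optimised at B3LYP-D3(BJ)/def2-SVP, the saddle point's and those of the minima on both sides, the barrier in electronic energy above the separated molecules in the gas phase comes to 17.6 kcal/mol at B3LYP-D3(BJ)/def2-SVP, 22.9 kcal/mol at B3LYP/6-31G(d), 21.9 kcal/mol at ωB97X-D/def2-SVP, 26.0 kcal/mol at ωB97X-D/def2-TZVP and 26.6 kcal/mol at M06-2X/def2-TZVP. The blind forecast of 19.0 kcal/mol for the barrier in electronic energy above the separated molecules at M06-2X/def2-TZVP//B3LYP-D3(BJ)/def2-SVP in the gas phase turned out 7.6 kcal/mol too low.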